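Start at the reactant end of the path, before any bond has started to change. The step as drawn is `Fc1cc(F)cc([C:9](=[CH2:4])[N-:1][N+:3]#[C:5]c2ccccc2)c1>>Fc1cc(F)cc([C:9]2=[N:1][N:3]=[C:5](c3ccccc3)[CH2:4]2)c1`. As drawn, from left to right, this step is a 1,5-electrocyclisation of an N-vinyl nitrile imine.

What does the reactant hold at its reacting atoms? Five atoms take part, and they stand in an open chain, in the order C4, C9, N1, N3, C5. C4 is a methylene end, joined to C9 by a double bond. N1 lies between C9 and N3 and bears the formal negative charge. N3 bears the formal positive charge and is joined to C5 by a triple bond. The two chain ends, C4 and C5, are separate atoms with no bond between them.

Which groups stand on these atoms? C4 carries two hydrogens and nothing else. C9 carries an aryl ring with two fluorine atoms, each meta to the ring carbon attached to C9. C5 carries a phenyl group with no substituent of its own. N1 and N3 carry no group at all: each has just its two neighbours in the chain.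

Which bond is new? The ends of the chain meet: C5-C4 forms. This is the one bond that forms in the step, and as drawn no bond breaks. A chain of five atoms whose ends join becomes a ring.

What happens to the bonds already there? Three of them change order. C9-C4 drops to a single bond, so C4 is no longer part of a double bond. N1-C9 rises to a double bond. C5-N3 drops from a triple to a double bond. The link between the two nitrogens is a single bond on both sides of the drawing.

What stands at the product end? The product holds a five-membered ring of three carbons and two adjacent nitrogens. It has two carbon-nitrogen double bonds, one on each side of the nitrogen pair, and the formal charges of the reactant are gone. C4 is now a ring methylene between C5 and C9, with its two hydrogens. C5 keeps its phenyl group, and C9 keeps its fluorinated aryl ring.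

How far a bond has come means the share that it has made of its change in Wiberg bond order between the path's two ends; energies are electronic, at B3LYP-D3(BJ)/def2-SVP, in the gas phase, counted from the minimum at the reactant end of the path. 16.5 kcal/mol up to the saddle point, -41.4 kcal/mol from end to end of the path. The saddle point in numbers: C5-C4 2.41 Å (bond order 0.31).

The 104 steps of its class, computed alike, have a median of 26% for how far the forming bond has come at the saddle point, and eight of ten lie between 25% and 28%; here it is 26%: this step lies at that median. Halved at the median of their reaction energies, -39.9 kcal/mol, these steps show a median of 26% at the saddle points of the more downhill half and of 27% in the other half: within a point of each other: in this class the two halves do not part; this step is of the more downhill half. Taken class by class, 154 classes computed alike: the classes' saddle points lie at a median of 26% in the third with the most downhill median reaction energies (-108.0 kcal/mol to -35.0 kcal/mol), 39% in the middle third, 51% in the third at the uphill end (-10.0 kcal/mol to +38.3 kcal/mol); this step's class, at -39.9 kcal/mol, belongs to the first third; for related steps textbooks know this direction, the more downhill the earlier the saddle point, as the Hammond postulate. A next step of this step's class has 2 points to allow for around the class's median: eight of ten or more of its steps keep within that. This step's reaction energy is better taken from ωB97M-V/def2-TZVP, which on the same geometries gives -51.8 kcal/mol. At ωB97M-V/def2-TZVP the median reaction energy for this step's class would be about -51 kcal/mol in place of -39.9 kcal/mol.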